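The ring of atoms in which the bonds change has five members at the saddle point, and all but the hydrogen carry their labels in this reaction: `C[Se@:9](=[O:6])[CH2:1][CH2:8]c1ccco1>>C[Se:9][OH:6].c1coc([CH:8]=[CH2:1])c1`.

As drawn, from left to right, this step is a selenoxide syn elimination.

What is the reactant? It is `C[Se@:9](=[O:6])[CH2:1][CH2:8]c1ccco1`, with a single selenium atom, Se9, at its centre. Se9 bears three groups as drawn: a methyl group, the oxygen O6 through a double bond, and a two-carbon chain joined through the methylene carbon C1. The drawing also gives Se9 a defined configuration.

What stands at the far end of that chain? C1 is bonded to C8, a second methylene carbon. C8 bears a furan ring, attached at the ring carbon next to the ring oxygen. The furan ring holds four carbons and one oxygen, and it is drawn the same on both sides of the reaction. C8 also bears two hydrogens, and the one that moves is called H8. These hydrogens and the methyl group on Se9 carry no label in the drawing.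

How are the reacting atoms linked in the reactant? They form an open chain: O6, Se9, C1, C8, H8. The two ends of this chain, O6 and H8, have no bond between them as drawn.

Which bonds change? H8-O6 forms, and it is the one new bond between atoms that were unconnected. H8-C8 breaks. C1-Se9 breaks, which parts the selenium from the carbon chain. C8-C1 rises to a double bond. Se9-O6 drops to a single bond. All five changes belong to the same step.

What comes out? Two molecules do. One is `C=Cc1ccco1`, a furan ring that now bears a vinyl group. The other is `C[Se]O`, in which the selenium holds its methyl group and a new hydroxyl group.

Counted from the reactant at its lowest located minimum; in this class one molecule passes through the saddle point; all at B3LYP-D3(BJ)/def2-SVP, geometries and harmonic frequencies too, as an ideal gas at 298.15 K and 1 atm. The Gibbs free energy of activation is the electronic barrier plus the changes in zero-point energy and thermal enthalpy, plus the entropy term, which is minus the temperature times the change in entropy. 15.8 kcal/mol in electronic energy, 12.8 kcal/mol in free energy: a correction of -3.0 kcal/mol. 69 reactions of the class are counted: their median correction is -3.6 kcal/mol, and four of five run from -4.3 kcal/mol to -3.0 kcal/mol; here it lies at the upper end of that range. Taking 3.6 kcal/mol off the electronic barrier of each of these reactions gave the one in free energy to within 0.7 kcal/mol in at least four cases in five: the margin to keep. 15.8 kcal/mol less 3.6 kcal/mol leaves 12.2 kcal/mol; computed: 12.8 kcal/mol; the gap, 0.6 kcal/mol, lies inside the margin. This step's electronic barrier is better taken from ωB97M-V/def2-TZVP, which on the same geometries gives 23.1 kcal/mol.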